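Start with what is drawn. The reactant `C[O:6][CH2:4][C@@H:1](C)C#N` is a short chain: a methoxy oxygen O6 is bonded to the methylene carbon C4, and C4 is bonded to C1, a carbon that also carries a methyl group, a cyano group and one hydrogen of its own. H4 is one of the hydrogens on C4. The products are `C[O+:6]=[CH-:4]` and `C[CH2:1]C#N`, so the chain comes apart between the two carbons. C4-C1 breaks. C4-H4 breaks as well, and C1-H4 forms, so the hydrogen ends up on the nitrile fragment. C4 is left with only O6 and one hydrogen, and the product is drawn with a double bond between O6 and C4, with a positive formal charge on oxygen and a negative one on carbon. At the transition state C1, C4 and H4 make up a three-membered ring, and O6 stands outside it.

What would one expect from these drawings alone? The forecaster reasoned that a carbon-carbon bond is given up while one bond to hydrogen is merely traded for another. It thought that the only compensation would come from the oxygen lone pair leaning on the divalent carbon. The forecaster argued that the reverse reaction should need only a small push, so the forward barrier should sit just above the energy of the products. The forecaster concluded that the transition state would be late. Running the reverse in its head, the forecaster pictured the divalent carbon taking the hydrogen and only then closing the carbon-carbon bond. Read forward, C4-C1 should therefore change before C1-H4, and the path was expected to run in two stages through its one transition state.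

Now to the calculation, with two conventions set down at the outset: the level is B3LYP-D3(BJ)/def2-SVP in the gas phase and the energies are given in electronic energy, unless something else is named; a barrier is counted from the minimum at the reactant end of the path. Also, by bond order is meant the Wiberg bond order in the IAO basis.

The place to look near the reactant end is the gap between the two carbons and the position of H4 relative to each of them: 26% into the stretch of the path in which the bonds change, the electronic energy at B3LYP-D3(BJ)/def2-SVP in the gas phase stands at 51.4 kcal/mol above the minimum at the reactant end of the path; C1-H4 is 2.37 Å long (bond order 0.00), C4-H4 is 1.10 Å long (0.94), C4-C1 is 2.33 Å long (0.66).

Where does the top of the path lie? In the calculation, the transition state lies at 51% of the stretch of the path in which the bonds change. On its character: the blind forecast that the transition state would be late does not hold: judged by how far the bond changes have come, the transition state is central. The height of the climb comes out as a 79.0 kcal/mol barrier in electronic energy above the minimum at the reactant end of the path at B3LYP-D3(BJ)/def2-SVP in the gas phase. A single-point energy on the same geometry gives an 86.1 kcal/mol barrier in electronic energy above the minimum at the reactant end of the path at ωB97M-V/def2-TZVP//B3LYP-D3(BJ)/def2-SVP in the gas phase. As for the height, the blind forecast of 75.0 kcal/mol for the barrier in electronic energy above the minimum at the reactant end of the path at B3LYP-D3(BJ)/def2-SVP in the gas phase came out 4.0 kcal/mol too low.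

Do the three bonds change one by one? For the carbon-carbon bond, C4-C1 reaches half of its change at 46% of the stretch of the path in which the bonds change. For the new bond to hydrogen, C1-H4 reaches half of its change at 53% of that stretch. Regarding the sequence, the blind forecast that C4-C1 would change before C1-H4 along the path has the numbers leaning its way: they put C4-C1 ahead, though not by enough on every measure for a firm call. The forecast that the path would run in two stages does not hold: the path runs in one stage.

What remains is the product end, where the thing to check is which carbon H4 now belongs to, how wide the gap between the fragments is, and where the energy stands: 98% into the stretch of the path in which the bonds change, the electronic energy at B3LYP-D3(BJ)/def2-SVP in the gas phase stands at 70.2 kcal/mol above the minimum at the reactant end of the path; C1-H4 is 1.11 Å long (bond order 0.83), C4-H4 is 1.91 Å long (0.09), C4-C1 is 2.91 Å long (0.07).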